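The trifluoromethyl member: `O=c1o[cH:3][c:4](-c2ccccc2)[cH:9][cH:1]1.FC(F)(F)[C:7]#[CH:2]>>O=C1O[C@@H:3]2[C:4](c3ccccc3)=[CH:9][C@H:1]1[C:7](C(F)(F)F)=[CH:2]2`. The methoxy member: `O=c1o[cH:3][c:4](-c2ccccc2)[cH:9][cH:1]1.CO[C:7]#[CH:2]>>CO[C:7]1=[CH:2][C@H:3]2OC(=O)[C@@H:1]1[CH:9]=[C:4]2c1ccccc1`. The two reactions drawn here belong to one class: read from left to right, each is a Diels-Alder reaction of a 2-pyrone with an alkyne.

The single change between the two drawings lies on C7 of the alkyne: the trifluoromethyl member carries a trifluoromethyl group there, joined through its carbon, and the methoxy member carries a methoxy group, joined through its oxygen. The diene partner in both reactions is one molecule, a six-membered lactone ring made up of the ring oxygen, the carbonyl carbon, C1, C9, C4 and C3, with a phenyl group on C4. C1 is the ring carbon next to the carbonyl carbon, and C3 is the ring carbon next to the ring oxygen. The alkyne partner is terminal in both: C2 bears a hydrogen atom and C7 bears the varied group. Two bonds form in each reaction, C1-C7 and C3-C2, and no bond breaks as drawn. The varied group stands directly on a reacting atom, the alkyne carbon that forms C1-C7. Within the former pyrone ring, C9-C4 rises to a double bond, while C1-C9 and C4-C3 each drop to a single bond. C7-C2 goes from a triple to a double bond. Each product is a bicyclic lactone in which the bridgeheads C1 and C3 are linked by three two-atom bridges: C9-C4, C7-C2 and the ester unit of carbonyl carbon and ring oxygen. In each product the varied group sits on C7, an alkene carbon next to the bridgehead C1.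

The level B3LYP-D3(BJ)/def2-SVP and the gas phase apply to every barrier here; either member's barrier starts from the separated molecules; which barrier is the lower is said only for gaps over 1.0 kcal/mol; both kinds of energy are computed on one set of geometries, optimised at B3LYP-D3(BJ)/def2-SVP, with the harmonic frequencies from there; a free energy here means 298.15 K and an ideal gas at 1 atm for every molecule; two freely moving molecules have become one body at the saddle point, which trades translation and rotation for vibration, and the free energy counts this trade where the electronic energy does not. For the trifluoromethyl member the barrier in electronic energy is 14.9 kcal/mol, for the methoxy member it is 16.8 kcal/mol; the trifluoromethyl member's is the lower by 1.9 kcal/mol. In free energy one finds a barrier of 27.8 kcal/mol for the trifluoromethyl member and of 29.6 kcal/mol for the methoxy member: the trifluoromethyl member has the lower barrier, by 1.8 kcal/mol. The change from electronic energy to free energy moves the trifluoromethyl member's barrier by +12.9 kcal/mol and the methoxy member's by +12.8 kcal/mol: the gap (the methoxy member's barrier less the trifluoromethyl member's) goes from +1.9 kcal/mol to +1.8 kcal/mol and so moves by 0.1 kcal/mol. Over 533 counted pairs, made of 315 reactions of this class, a single barrier moves by a median of 13.3 kcal/mol, the gap of a pair by a median of 0.6 kcal/mol, signs left aside; eight of ten gaps stay within 1.9 kcal/mol; where the gap is called in electronic energy, in 344 pairs, the order holds in free energy in 265, turns in 4 and is too close to call in 75; this pair is among those counted. If a further pair of this class is in question, the gap in electronic energy carries over to free energy as it is, within 1.9 kcal/mol in eight cases of ten; a single barrier is another matter: its median move, 13.3 kcal/mol, is at least twice the gap's, 0.6 kcal/mol; what is counted is what the change of the kind of energy does to a pair's gap, not the error of the harmonic treatment. This pair's gap moves by 0.1 kcal/mol, within the allowance of 1.9 kcal/mol; the trifluoromethyl member has the lower barrier in electronic energy and in free energy alike: the order holds.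

How often such an estimate holds was counted on some computed cases of the class; for further cases it may hold less often.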